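Which bonds have to be made, and which broken, as you read `O=c1o[cH:7][c:4](C(F)(F)F)[cH:6][cH:2]1.CN(C)C(=O)[C:1]#[CH:3]>>CN(C)C(=O)[C:1]1=[CH:3][C@H:7]2OC(=O)[C@@H:2]1[CH:6]=[C:4]2C(F)(F)F` from left to right? As drawn, from left to right, this step is a Diels-Alder reaction of a 2-pyrone with an alkyne. Start with the left side. The pyrone is a six-membered ring of five carbons and one oxygen, and one of the two carbons next to that oxygen is a carbonyl carbon. Walk round from the ring oxygen and you meet C7 with a hydrogen, C4 with the trifluoromethyl group, C6 and C2 with a hydrogen each, and then the carbonyl carbon. Draw the double bonds of that ring in place and you find them at C2-C6 and C4-C7. What about the partner? The alkyne has its triple bond at C1-C3, with a hydrogen on C3 and the dimethylamide group on C1, attached through its carbonyl carbon.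

What is new on the right? C2-C1 forms and C7-C3 forms, and those are the two new bonds. And what is gone? No bond is drawn as broken, and no atom leaves. C2-C6 drops to a single bond, C4-C7 drops to a single bond, and C6-C4 rises to a double bond. C1-C3, the triple bond of the alkyne, is drawn as a double bond in the product.

What have you got in the end? The product is one bicyclic molecule: a six-membered carbon ring spanned by a lactone bridge of one oxygen and one carbonyl carbon. C7 and C2 are its bridgeheads, each drawn with a defined configuration. By reaction energy is meant the difference between the separate, relaxed molecules of the two sides; both levels are run on one set of geometries, from B3LYP-D3(BJ)/def2-SVP; the comparison is of electronic energies in the gas phase. From B3LYP/def2-SVP to B3LYP-D3(BJ)/def2-SVP this step's reaction energy goes from -31.3 kcal/mol to -40.3 kcal/mol; the shift is -9.0 kcal/mol. Over 389 counted steps of this class, the median shift is -9.0 kcal/mol and eight of ten fall between -10.6 kcal/mol and -7.8 kcal/mol; among those counted, this step lies inside that span. For a further step in this class, its reaction energy at B3LYP/def2-SVP less 9.0 kcal/mol stands for the one at B3LYP-D3(BJ)/def2-SVP, with a margin of 1.6 kcal/mol, that span's farthest reach from its median; it is the shift's spread that the margin measures: how near either level comes to the true value is another matter. Worked on this step, -31.3 kcal/mol less 9.0 kcal/mol makes -40.3 kcal/mol: the value at B3LYP-D3(BJ)/def2-SVP, to the tenth.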